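Bonds to make and break in `C=[CH2:3].[H]/N=C(/N)[N:9]=[C:6]=O>>[H]/N=C(/N)[NH:9][C:6](=O)[CH:3]=C`: C6-C3 and N9-H3 form, C3-H3 breaks, and N9-C6 drops to a single bond. The class of this step gathers steps that start from two molecules, drawn from a public data set and recomputed alike, in each of which, as here, a carbon-carbon bond forms, a hydrogen-nitrogen bond forms, a carbon-hydrogen bond breaks and a carbon-nitrogen double bond becomes a single bond. Of a structure only the changing bonds, and which of them have an atom in common, decide on membership; 10 non-hydrogen atoms is the largest member's size.

One molecule is ethylene, `C=[CH2:3]`. C3 is one of its two carbons, double-bonded to the other one and carrying H3 and one other hydrogen. The partner, `[H]/N=C(/N)[N:9]=[C:6]=O`, is an isocyanate. N9 is the isocyanate nitrogen: it carries no hydrogen, has its double bond to C6, and has a single bond to a carbon that also bears an amino group and an imine nitrogen with its own hydrogen. C6 is the isocyanate carbon, standing between N9 and the oxygen to which it is also double-bonded. At the saddle point C3, H3, N9 and C6 form a ring of four atoms. In the product, `[H]/N=C(/N)[NH:9][C:6](=O)[CH:3]=C`, N9 is an amide-type nitrogen carrying the former H3, and C6 is a carbonyl carbon carrying C3. C3 is now the inner carbon of a vinyl group, with one hydrogen on it.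

On geometries from B3LYP-D3(BJ)/def2-SVP throughout: electronic energies in the gas phase, with barriers from the separated molecules. This step's barrier reads 56.8 kcal/mol at B3LYP/def2-SVP and 52.8 kcal/mol at B3LYP-D3(BJ)/def2-SVP, a move by -4.0 kcal/mol. For that change the class's median is -4.4 kcal/mol over 76 steps computed alike; eight of ten lie between -6.0 kcal/mol and -3.3 kcal/mol; this step lies inside that span. To estimate the barrier at B3LYP-D3(BJ)/def2-SVP of a next step computed alike, take its barrier at B3LYP/def2-SVP, add the median of the class and keep 1.6 kcal/mol as allowance; eight of ten or more of the counted steps lay inside. This step's own barriers, 56.8 kcal/mol at B3LYP/def2-SVP and 52.8 kcal/mol at B3LYP-D3(BJ)/def2-SVP, differ by 4.0 kcal/mol; adding the median gives 52.4 kcal/mol and leaves 0.4 kcal/mol: within the allowance. The 76 steps counted include this step.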